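Let me begin with what the forecaster could see, and what it could not. It could see the drawn structures, the list of bonds that change, and the question put to it. It could see nothing that a computer had produced on this step. You are in the same seat for the next few minutes, so look at the reaction with me: `C=C(C)[C:9](=O)[CH2:1][CH2:5]O>>O[CH:5]=[CH2:1].C=C(C)[CH:9]=O`.

What can you read off the drawing? The reactant `C=C(C)[C:9](=O)[CH2:1][CH2:5]O` is a ketone. Its carbonyl carbon C9 bears an alkene unit with a methyl group on one side and the methylene carbon C1 on the other. C1 is bonded to C5, and C5 bears the hydroxyl group and the hydrogen H5. On the product side you find two molecules, the enol `[CH2:1]=[CH:5]O` and the aldehyde `C=C(C)[CH:9]=O`. Compare the two sides bond by bond. C1-C9 breaks. C5-H5 breaks. C9-H5 forms. C5-C1 rises to a double bond. Which atoms take part? C9, C1, C5 and H5, and at the transition state they form a ring of four atoms.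

Now to the reasoning from the structures alone. The forecaster reasoned that a hydrogen handed over within a ring of only four centres would have poor orbital overlap and an awkward geometry. It therefore expected a barrier above that of the six-centre variant, where the hydroxyl hydrogen would go to the carbonyl oxygen. Was there anything that might ease the climb? The forecaster thought that the hydroxyl group on C5 should make H5 hydride-like, and that the carbonyl carbon should be a natural place to receive it. The forecaster judged that both products would be ordinary closed-shell molecules, so that the four-centre geometry should be what decides the height of the barrier. On the geometry, it expected C1-C9 to be stretched beyond a normal single bond at the saddle point. It expected C9-H5 to be partly made there. From these two guesses the forecaster concluded that the transition state would be central in character.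

That is the whole forecast. What follows comes from the calculation.

The saddle point and the energies are the RGD1 data set's: electronic energies at B3LYP-D3/TZVP in the gas phase, each side as the set optimised it, each molecule on its own. The set assigned the saddle point to this reaction with a trained classifier and reports no path followed from it at a DFT level. Bond orders (Wiberg, IAO basis) and IAO charges are ours, at B3LYP-D3(BJ)/def2-SVP on the set's geometries.

Take the hydrogen before anything else. The optimised saddle point has C9-H5 measuring 1.25 Å at the transition state. On that distance, the forecast of 1.40 Å for C9-H5 came out 0.15 Å too long, which counts as a hit. Where does H5 stand with respect to the carbon that gives it up? Here C9-H5 at the transition state, 1.25 Å, is shorter than C5-H5, 1.68 Å.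

Next, the carbon-carbon bond that has to go. The same structure shows C1-C9 measuring 1.69 Å at the transition state. The forecast of 2.10 Å for C1-C9 came out 0.41 Å too long.

How do these lengths look in terms of bond order? On the two bonds that break, the bond order of C1-C9 at the transition state, 0.73, is larger than that of C5-H5, 0.24. For the bond between the two carbons of the enol, the analysis yields a C5-C1 bond order of 1.11 at the transition state.

How far has each bond come? For the two bonds to hydrogen: C9-H5 has made 68% of its change in bond order, and C5-H5 has made 75% of its change in bond order. For the carbon-carbon bond, C1-C9 has made 25% of its change in bond order. Set against the new bond to hydrogen, C9-H5 is further along than C1-C9 at the transition state. One figure for how evenly the changes are spread is a synchronicity of 0.72 at the transition state. And on average the three forming and breaking bonds stand at 56% of their change in bond order at the transition state. As to the look of the transition state, the blind forecast that the transition state would be central holds: the saddle point is central.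

Only now do we turn to the energies. What do the two products cost? The calculation gives a reaction energy that comes to 25.0 kcal/mol. For the way back you have a reverse barrier above the separate products that comes to 52.5 kcal/mol. And how high is the forward climb? It comes out as a barrier above the reactant that comes to 77.5 kcal/mol. On this last item, the blind forecast of 60.0 kcal/mol for the barrier came out 17.5 kcal/mol too low.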